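Which bonds have to be made and broken in `Br[C:6]#[N+:5][O-:3].C/[N:7]=[CH:8]/CC(F)(F)F>>C[N:7]1[C:6](Br)=[N:5][O:3][C@@H:8]1CC(F)(F)F`, and how far apart do the energies of its two sides lie?

The bonds to be made are C6-N7 and O3-C8, and no pair of atoms bonded on the left comes apart. As drawn, from left to right, this step is a 1,3-dipolar cycloaddition of a nitrile oxide to an imine.

Two molecules stand on the left. The nitrile oxide `[O-:3][N+:5]#[C:6]Br` has a triple bond between C6 and N5, a formal positive charge on N5 and a formal negative charge on O3, and bromine sits on its C6. The imine `C/[N:7]=[CH:8]/CC(F)(F)F` has a double bond between N7 and C8, with a methyl group on N7, and a hydrogen and a trifluoroethyl group on C8.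

One molecule stands on the right, `C[N:7]1[C:6](Br)=[N:5][O:3][C@@H:8]1CC(F)(F)F`, a neutral five-membered ring of N7, C6, N5, O3 and C8. The new bond C6-N7 joins the nitrile oxide's carbon to the imine's nitrogen, and the new bond O3-C8 joins the nitrile oxide's oxygen to the imine's carbon. C6-N5 is a double bond in the ring, and N7-C8 drops to a single bond. The formal charges on N5 and O3 are gone. C8 is a stereocentre in the ring, drawn as one configuration.

In this class two molecules become one; a single level serves throughout, B3LYP-D3(BJ)/def2-SVP in the gas phase, for geometries and harmonic frequencies too; both reaction energies are differences between the separate, relaxed molecules of the two sides, product side less reactant side; each species counts as an ideal gas at 1 atm, 298.15 K. A correction of +16.6 kcal/mol leads from this step's reaction energy of -46.8 kcal/mol in electronic energy to -30.2 kcal/mol in free energy. The entropy term alone comes to +14.2 kcal/mol: the product is one molecule where two moved and turned freely, and that motion is now vibration; beside the entropy term stands +2.4 kcal/mol of zero-point energy and thermal enthalpy. Leaving the class aside and counting all 22,021 computed steps in which two molecules become one, none larger than 28 non-hydrogen atoms, the median correction is +18.1 kcal/mol, four in five from +16.1 kcal/mol to +19.7 kcal/mol; for a step whose class is not counted, that gives: electronic reaction energy plus 18.1 kcal/mol, margin 2.0 kcal/mol. The margin is too narrow for some kinds of joining, though, whose correction is only about 15 kcal/mol. Set apart as this class, 74 counted steps show a median correction of +17.5 kcal/mol, with +16.3 kcal/mol to +18.8 kcal/mol for four in five; the step told here stands inside that range. With the class known, add 17.5 kcal/mol to a further step's electronic reaction energy to get the one in free energy, with a margin of 1.3 kcal/mol, as far as that range reaches from the median; both margins are on the correction between the two kinds of energy, neither on the level's own error. Here the rule by the count of molecules yields -28.7 kcal/mol and the calculation -30.2 kcal/mol: a gap of 1.5 kcal/mol, inside that rule's margin of 2.0 kcal/mol. The class's rule, worked likewise: -46.8 kcal/mol plus 17.5 kcal/mol gives -29.3 kcal/mol, 0.9 kcal/mol from the computed -30.2 kcal/mol, inside the class's margin of 1.3 kcal/mol; on this step the class's rule is the closer of the two.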